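Two bonds have to be broken in `N#C[C:3]1=[C:8](C#N)[C@:1]2(c3ccc(Cl)cc3)[CH:4]=[CH:2][C@H:5]1[CH2:7][CH2:6]2>>N#C[c:3]1[c:8](C#N)[c:1](-c2ccc(Cl)cc2)[cH:4][cH:2][cH:5]1.[CH2:7]=[CH2:6]`, C1-C6 and C5-C7, and none has to be made. As drawn, from left to right, this step is a retro-Diels-Alder loss of an alkene from a bicyclooctadiene to an arene. The reactant is a bridged bicycle with C1 and C5 as its bridgeheads, and three two-carbon bridges join these two atoms. One bridge runs through C8 and C3, which share a double bond, and each of them carries a cyano group; C8 stands on C1 and C3 stands on C5. The second bridge runs through C4 and C2, which also share a double bond, and each of them carries a hydrogen; C4 stands on C1 and C2 stands on C5. The third bridge is made of the two methylene carbons C6 and C7, joined by a single bond, with C6 on C1 and C7 on C5. C1 carries the para-chlorophenyl group, and C5 carries a hydrogen. The products are two molecules. C6 and C7 come away as ethene, and C7-C6 rises to a double bond. The other six carbons form the six-membered ring of the arene. C1-C8, C1-C4, C3-C5 and C5-C2 are single bonds in the reactant, and each gains double-bond character as a ring bond of the arene. C8-C3 and C2-C4 are double bonds in the reactant and ring bonds in the arene. C1 and C5 each end with three neighbours in place of four. Barriers are told in electronic energy, at B3LYP-D3(BJ)/def2-SVP; every structure stays as optimised in the gas phase; a solvent model changes the energy alone; as its zero a barrier has the reactant at its lowest located minimum. This step's barrier stands at 28.2 kcal/mol in the gas phase and at 27.7 kcal/mol in a conductor-like polarizable continuum model of toluene, and the shift is -0.5 kcal/mol. Looking at all 158 counted steps of this class, the same change of medium shifts the barrier by -0.4 kcal/mol in the median, and by -0.6 kcal/mol to -0.1 kcal/mol in eight of ten; this step belongs to those counted and lies within that span. Where a further step of this class comes in, take 0.4 kcal/mol off the value in the gas phase, and the result estimates that step's barrier in the conductor-like model of toluene; the margin that goes with the estimate is 0.3 kcal/mol (so far does the span reach from its median); that margin is on the change of medium alone; with 0.3 kcal/mol of margin on 0.4 kcal/mol, eight cases of ten share the sign of the shift, while its size runs from -0.6 kcal/mol to -0.1 kcal/mol. With this step's own numbers the rule reads 28.2 kcal/mol less 0.4 kcal/mol, or 27.8 kcal/mol, beside 27.7 kcal/mol computed in the conductor-like model of toluene, a distance of 0.1 kcal/mol, inside the margin; without the 0.4 kcal/mol of the rule the gap is 0.5 kcal/mol.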